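`C[c:11]1[n:10][n:4][cH:5][n:7][n:8]1.CC(C)[C:3](C)=[CH2:1]`

Question: which groups stand at the reacting atoms of this step, and which bonds are new and which are gone between its two sides?

A methyl group sits on C11 of `C[c:11]1[n:10][n:4][cH:5][n:7][n:8]1`, and a hydrogen sits on C5. That molecule is a six-membered ring of two carbons and four nitrogens, with two nitrogens between the carbons on either path round it. The alkene `CC(C)[C:3](C)=[CH2:1]` has a methylene end at C1, and C3, the other end of its double bond, carries a methyl group and an isopropyl group. The product side is one molecule, `CC(C)[C@@:3]1(C)[C@H:5]2[N:4]=[N:10][C@:11](C)([N:8]=[N:7]2)[CH2:1]1`.

The step drawn here, read from left to right, is a Diels-Alder reaction of an azine with an alkene or allene.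

Two bonds are new on the product side: C11-C1 and C5-C3. The methyl-bearing ring carbon is joined to the methylene end, and the hydrogen-bearing ring carbon to the substituted end of the alkene. No bond is gone outright. C1-C3 drops to a single bond. C11-N8, C11-N10, N7-C5 and N4-C5 each drop to a single bond as well. N8-N7 and N10-N4 each rise to a double bond. C11 and C5 end up as bridgeheads joined by three two-atom bridges: C1 with C3, N10 with N4, N8 with N7.

The two reaction energies told here are taken between the separate, relaxed molecules of the two sides, as the product side's energy less the reactant side's; the level is B3LYP-D3(BJ)/def2-SVP in the gas phase, for geometries and harmonic frequencies too; in this class two molecules become one; each species counts as an ideal gas at 1 atm, 298.15 K. The electronic reaction energy of this step, -20.8 kcal/mol, becomes -0.2 kcal/mol in free energy: the correction amounts to +20.6 kcal/mol. By itself the entropy term is +17.5 kcal/mol: of two molecules' translation and rotation only one molecule's is left in the product; the rest of the correction, +3.1 kcal/mol, is zero-point energy and thermal enthalpy. For the 22,021 computed steps of whatever class in which two molecules become one, the largest with 28 non-hydrogen atoms, around a median of +18.1 kcal/mol, four in five of the corrections lie from +16.1 kcal/mol to +19.7 kcal/mol; for a step whose class is not counted, that gives: electronic reaction energy plus 18.1 kcal/mol, margin 2.0 kcal/mol. That margin comes from the classes counted, most of them cycloadditions, and does not hold for every class: many steps that join two molecules add only about 15 kcal/mol. Among 586 counted steps of this class the median correction is +18.7 kcal/mol; +17.4 kcal/mol to +20.2 kcal/mol holds four in five; the step told here stands over that range. On a further step of the class the estimate of the reaction energy in free energy is its electronic reaction energy plus 18.7 kcal/mol, give or take 1.5 kcal/mol, as far as that range reaches from the median; the margins told here describe the correction's spread, not the reaction energy's accuracy. For this step the coarser estimate is -2.7 kcal/mol, the computed value -0.2 kcal/mol: 2.5 kcal/mol away, outside the coarser rule's margin of 2.0 kcal/mol. By the class's rule the estimate is -20.8 kcal/mol plus 18.7 kcal/mol, or -2.1 kcal/mol: a gap of 1.9 kcal/mol to the computed -0.2 kcal/mol, outside that rule's margin of 1.5 kcal/mol; on this step the class's rule is the closer of the two.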